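What can be read off the drawing before any number is asked for? The reactant `[H]/N=[CH:4]\C/[C:1](N)=[CH:7]\[CH3:9]` is an open chain. C4 is an imine carbon that carries H4 and is doubly bonded to a nitrogen with one hydrogen. A methylene group links C4 to C1. C1 bears an amino group and is doubly bonded to C7, and C7 carries the methyl carbon C9, one of whose hydrogens is H9. The products are `[H]/N=[C:4]1\C[C:1]1(N)[CH:7]=[CH2:9]` and `[H][H]`.

Which bonds have to change? C4-H4 breaks and C9-H9 breaks. H4-H9 forms, which gives the hydrogen molecule. C1-C4 forms, and with the methylene link between the two carbons a ring of three atoms closes. C1-C7 drops to a single bond, and C9-C7 rises to a double bond, so the ring carbon C1 ends up with a vinyl group beside its amino group. The reacting atoms stand in a ring of six at the transition state.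

What would one expect from this alone? The forecaster reasoned that two bonds from carbon to hydrogen are cut at once, and it reasoned that the two new bonds would pay back only toward the end. The forecaster thought that the amino group and the vinyl group could help somewhat, but it expected the barrier to stay very costly all the same. On the sequence, the forecaster argued that C4-H4 should lengthen before H4-H9 could form. The forecaster pictured the ring closure as coming after the loss of hydrogen, so it expected a late, product-like transition state. The forecaster concluded that the path would run in two stages, hydrogen loss and then ring closure.

Two conventions have to be fixed before any of this is tested. On the energies, what follows is electronic energy at B3LYP-D3(BJ)/def2-SVP in the gas phase wherever nothing else is named, with each barrier counted from the minimum at the reactant end of the path. On the bonds, the charges are IAO charges and the bond orders are of Wiberg's kind, in the IAO basis.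

Where do the four changing bonds stand at the start of the stretch, and what has been paid there? The calculation gives this answer: at 2% of the stretch of the path in which the bonds change the electronic energy at B3LYP-D3(BJ)/def2-SVP in the gas phase is 30.7 kcal/mol above the minimum at the reactant end of the path, with H4-H9 at 1.73 Å (bond order 0.01), C1-C4 at 1.97 Å (0.14), C4-H4 at 1.10 Å (0.90), C9-H9 at 1.12 Å (0.92).

The next thing to know is the place of the saddle point on that stretch. By the calculation, the transition state comes at 53% of the stretch of the path in which the bonds change. On the position: the blind forecast that the transition state would be late holds: judged by how far the bond changes have come, the transition state is late.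

How do the imine hydrogen's old bond and its new bond compare at the saddle point? By the calculation, C4-H4 and H4-H9 are about equally far along at the transition state. On the sequence: the blind forecast that C4-H4 would change before H4-H9 along the path stays open: the calculation does not settle it.

What is left to look at near the product end are the hydrogen molecule, the new ring bond, and the two contacts that the hydrogens have given up. The calculation finds that at 97% of the stretch of the path in which the bonds change the electronic energy at B3LYP-D3(BJ)/def2-SVP in the gas phase is 77.9 kcal/mol above the minimum at the reactant end of the path, with H4-H9 at 0.75 Å (bond order 0.93), C1-C4 at 1.61 Å (0.84), C4-H4 at 2.00 Å (0.05), C9-H9 at 2.23 Å (0.02).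

Does the path divide into parts? On its shape: the blind forecast that the path would run in two stages does not hold: the path runs in one stage.

How high is the top? The calculation gives a barrier in electronic energy above the minimum at the reactant end of the path at B3LYP-D3(BJ)/def2-SVP in the gas phase that comes to 93.5 kcal/mol. With energies taken at a second level on the same geometries it gives a barrier in electronic energy above the minimum at the reactant end of the path at ωB97M-V/def2-TZVP//B3LYP-D3(BJ)/def2-SVP in the gas phase that comes to 100.4 kcal/mol. On the height: the blind forecast of 90.0 kcal/mol for the barrier in electronic energy above the minimum at the reactant end of the path at B3LYP-D3(BJ)/def2-SVP in the gas phase was 3.5 kcal/mol too low.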